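This case begins with what a forecaster could see: the drawn structures and the bonds that change, and no computed number. The step as drawn is `FC(F)(F)[C:3]#[N+:8][O-:9].COC[C:7](C(=O)OC)=[CH2:5]>>COC[C@@:7]1(C(=O)OC)[C:3](C(F)(F)F)=[N:8][O:9][CH2:5]1`. The step drawn here, read from left to right, is a 1,3-dipolar cycloaddition of a nitrile oxide to an alkene. Partner A is `[O-:9][N+:8]#[C:3]C(F)(F)F`, which bears C3, N8 and O9, and partner B is `[CH2:5]=[C:7](COC)C(=O)OC`, which bears C5 and C7.

The drawing fixes the connectivity and little else. C3 carries the trifluoromethyl group and is joined to N8, and N8 is joined to O9. C7 carries the ester group and the methoxymethyl group, and C5 is the methylene end of the double bond. C3-C7 and O9-C5 are the new bonds, C3-N8 drops from a triple to a double bond, and C7-C5 drops to a single bond. The product holds a ring of five atoms: C3, N8, O9, C5 and C7. The drawing gives no distance, energy or charge, and those had to be reasoned toward.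

From these structures alone the forecaster reasoned that this pairing would be a poor one for a fast reaction. It reasoned that the trifluoromethyl group would drain electron density from partner A and that the ester group would drain it from partner B. Neither partner should then act as a strong donor, and the frontier-orbital gap should be relatively wide. The forecaster argued that C3 would have to bond to a carbon already carrying two substituents, and that this centre would become quaternary. The forecaster expected the oxygen to attach at the open methylene end. The forecaster judged that the s-trans ester group would give no help with the barrier. The forecaster reasoned that any bimolecular addition would pay a loss of translational and rotational entropy. The forecaster concluded that these penalties should jointly set the barrier.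

The two contacts were then treated one by one. The forecaster thought the largest empty-orbital lobe of partner B would lie on the methylene C5, and that O9 would be the more nucleophilic end of partner A. The forecaster concluded that O9-C5 should be the more advanced bond. The forecaster expected C7 to keep C3 at a greater distance. Both distances should remain beyond their final bond lengths, and the forecaster concluded that the transition state would be early.

The calculation now takes over, one quantity at a time, and what follows concerns this one step alone. Energies are given in free energy (low modes after Grimme, 1 atm) at ωB97M-V/def2-TZVP//B3LYP-D3(BJ)/def2-SVP in the gas phase, unless something else is named, and a barrier is counted from the separated molecules. The frontier orbitals of the separated partners come first. The gap from the HOMO of partner B to the LUMO of partner A at B3LYP-D3(BJ)/def2-SVP, 6.2 eV, is smaller than the gap from the HOMO of partner A to the LUMO of partner B at B3LYP-D3(BJ)/def2-SVP, 7.0 eV.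

The next question is what it costs to reshape the two molecules on the way to the transition state. The electronic distortion energy of partner A at B3LYP-D3(BJ)/def2-SVP in the gas phase, 17.8 kcal/mol, is larger than that of partner B, 6.2 kcal/mol. Against this stands an electronic interaction energy of -17.4 kcal/mol between the two distorted partners at the transition state at B3LYP-D3(BJ)/def2-SVP in the gas phase. The 17.8 kcal/mol of electronic energy to distort partner A, the 6.2 kcal/mol of electronic energy to distort partner B and the electronic interaction energy of -17.4 kcal/mol between them add up to the barrier of 6.6 kcal/mol in electronic energy above the separated molecules at B3LYP-D3(BJ)/def2-SVP in the gas phase. The calculation then arrives at a 27.5 kcal/mol barrier in free energy (low modes after Grimme, 1 atm) above the separated molecules at ωB97M-V/def2-TZVP//B3LYP-D3(BJ)/def2-SVP in the gas phase. The blind forecast of 26.0 kcal/mol for the barrier in free energy (low modes after Grimme, 1 atm) above the separated molecules at ωB97M-V/def2-TZVP//B3LYP-D3(BJ)/def2-SVP in the gas phase came out 1.5 kcal/mol too low, which counts as a hit. For the step from end to end, the calculation has a reaction energy of -33.5 kcal/mol in free energy (low modes after Grimme, 1 atm) between the separate, relaxed molecules of the two sides at ωB97M-V/def2-TZVP//B3LYP-D3(BJ)/def2-SVP in the gas phase.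

Turning to the geometry, the optimised structure has a C3-C7 distance of 2.26 Å at the transition state. The forecast of 2.30 Å for C3-C7 came out 0.04 Å too long, which counts as a hit. The other forming bond shows an O9-C5 distance of 2.28 Å. The forecast of 2.20 Å for O9-C5 came out 0.08 Å too short, which counts as a hit. The closed ring has a C3-C7 distance of 1.52 Å at the product end of the path and an O9-C5 distance of 1.45 Å.

How far the electrons have moved is a separate matter from the distances. Charges are IAO charges and bond orders are Wiberg bond orders in the IAO basis, at B3LYP-D3(BJ)/def2-SVP. Partner A has taken up 0.04 e of charge at the transition state, and partner B has given up 0.04 e of charge at the transition state. The forming bonds appear as C3-C7 with a bond order of 0.26 at the transition state and O9-C5 with a bond order of 0.24. Inside the partners, the same structure has C3-N8 with a bond order of 2.10, C7-C5 with a bond order of 1.58 and O9-N8 with a bond order of 1.46. C3-C7 has covered 27% of the way to its product bond order, and O9-C5 has covered 26% of the way to its product bond order. The two forming bonds have made 27% of their change in bond order on average. For the balance between the two, the calculation assigns a synchronicity of 0.99 at the transition state. That leaves the place of the transition state along the path. The blind forecast that the transition state would be early holds: the transition state is early.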